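In `C1COC([C@H:9]2[O:4][O:2][O:7][CH2:6]2)O1>>[O:7]=[CH2:6].C1COC(/[CH:9]=[O+:4]\[O-:2])O1` the bonds that have to be broken are C9-C6 and O2-O7, and no atoms that were apart become joined. The step drawn here, read from left to right, is a cycloreversion of a primary ozonide to a carbonyl oxide and a carbonyl compound. The reactant `C1COC([C@H:9]2[O:4][O:2][O:7][CH2:6]2)O1` is a single molecule whose ring runs from C9 through O4, O2 and O7 to C6 and back to C9, with three oxygen atoms in an unbroken chain between the two carbons. C6 is a methylene carbon. C9 is a stereocentre bearing one hydrogen and a second ring, a saturated one of two oxygen atoms, two methylene groups and one further carbon; that carbon stands between both oxygens and is the point of attachment. Breaking C9-C6 and O2-O7 cuts the first ring into two fragments. One is formaldehyde `[CH2:6]=[O:7]`: O7-C6 rises to a double bond, and C6 bears two hydrogens. The other is the carbonyl oxide `[O-:2]/[O+:4]=[CH:9]\C1OCCO1`: C9-O4 rises to a double bond, C9 bears its hydrogen and the second ring, O4 carries a positive formal charge, and O2, bonded to O4 alone, carries a negative one. The geometries come from B3LYP-D3(BJ)/def2-SVP; the barriers, electronic energies in the gas phase, count from the reactant at its lowest located minimum. 30.9 kcal/mol at M06-2X/def2-TZVP, 29.3 kcal/mol at ωB97M-V/def2-TZVP: this step's barrier moves by -1.6 kcal/mol between the two. The 31 steps of its class computed alike show -1.4 kcal/mol in the median for that change, eight of ten between -1.8 kcal/mol and -1.3 kcal/mol: this step lies inside that span. The barrier at ωB97M-V/def2-TZVP of a next step computed alike is estimated by its barrier at M06-2X/def2-TZVP with the class's median added, give or take 0.4 kcal/mol: the sum lay that near in eight of ten or more of the steps counted. This step's own barriers, 30.9 kcal/mol at M06-2X/def2-TZVP and 29.3 kcal/mol at ωB97M-V/def2-TZVP, differ by 1.6 kcal/mol; with the median added the sum reads 29.5 kcal/mol and misses by 0.2 kcal/mol: within the allowance. This step is itself among the 31 steps counted. ωB97M-V/def2-TZVP puts the barriers of this class too high, and here B3LYP-D3(BJ)/def2-SVP happens to be the better guide: in the gas phase it gives this step an electronic barrier of 19.7 kcal/mol above the reactant at its lowest located minimum.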